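How does this alcohol pass two hydrogens to this imine, and how high is the barrier for that step?

Start with the groups on the reacting atoms in `[CH3:3][OH:7].Clc1ccc([N:1]=[CH2:5])cc1>>[CH2:3]=[O:7].Clc1ccc([NH:1][CH3:5])cc1`. On the left, C3 is the carbon of the alcohol: it carries three hydrogens, H3 among them, and a single bond to O7. O7 carries the hydroxyl hydrogen H7. In the imine, C5 is a methylene end, doubly bonded to N1. N1 carries no hydrogen, and its other bond goes to a benzene ring. That ring is six-membered and bears a chlorine. N1 stands on the ring carbon opposite the chlorine. Neither partner carries a formal charge.

Now do the bookkeeping, atom by atom. On the right, `[CH2:3]=[O:7]` is formaldehyde, and `[CH3:5][NH:1]c1ccc(Cl)cc1` is a secondary amine, with a methyl group on N1 and the same chlorinated ring. Ask of each hydrogen where it ends. H7 starts on O7 and ends on N1, so one hydrogen passes from oxygen to nitrogen. H3 starts on C3 and ends on C5, so the other passes from carbon to carbon. Each partner is changed at two neighbouring atoms: the alcohol gives up a hydrogen from C3 and one from O7, and the imine takes one up on C5 and one on N1. In bonds, H3-C3 breaks and O7-H7 breaks on one side, and H3-C5 forms and H7-N1 forms on the other. C3-O7 rises to a double bond, and C5-N1 drops to a single bond. The chlorine and the ring carbons appear unchanged on both sides, and none of their bonds takes part. What does it cost to carry both hydrogens across?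

No structure was relaxed in a solvent: each number there rests on single points at the gas-phase geometries and is set against the gas phase; energies are electronic, at B3LYP-D3(BJ)/def2-SVP, the barrier counted from the complex of the two partners; 0.5 kcal/mol or less counts as about the same. For this step the calculation finds a barrier of 29.4 kcal/mol in the gas phase. The conductor-like model lowers the barrier by 0.4 kcal/mol in acetonitrile and lowers it by 0.2 kcal/mol in toluene: both count as about the same as in the gas phase. SMD lowers the barrier by 0.9 kcal/mol in acetonitrile and lowers it by 0.3 kcal/mol in toluene: the second counts as about the same as in the gas phase. Which of the two continuum models is used, the conductor-like one or SMD, moves the barrier by no more than 0.5 kcal/mol for either solvent. Charges are IAO charges. The named atoms are C3, O7, H7 and H3 of the alcohol as drawn and N1 and C5 of the imine, and at them H3-C5 forms, H7-N1 forms, H3-C3 breaks, O7-H7 breaks, C3-O7 rises to a double bond and C5-N1 drops to a single bond. Signs aside, the named atoms bear 0.13 e less charge at the transition state than at the reactant end of the path. In every 100 steps computed alike whose named atoms bear over 0.10 e less charge, signs aside, at the transition state, acetonitrile in the conductor-like model lowers the barrier in 31, raises it in 34 and leaves it about the same in 35: this step belongs to the 35 with about the same barrier; in SMD acetonitrile lowers this step's barrier.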